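`CC(=O)[N-:6][N+:4](C)=[CH2:1].COC(=O)O[CH:3]=[CH2:8]`

The bonds C1-C8 and N6-C3 have to be made in `CC(=O)[N-:6][N+:4](C)=[CH2:1].COC(=O)O[CH:3]=[CH2:8]>>COC(=O)O[C@H:3]1[N:6](C(C)=O)[N:4](C)[CH2:1][CH2:8]1`, and none has to be broken.

The step drawn here, read from left to right, is a 1,3-dipolar cycloaddition of an azomethine imine to an alkene.

What does each molecule bring? The dipole `[CH2:1]=[N+:4](C)[N-:6]C(C)=O` has N6, N4 and C1 in a row. N4 carries the formal positive charge, bears a methyl group and is double-bonded to C1, a methylene end. N6 carries the formal negative charge and bears an acetyl group.

The alkene `[CH2:8]=[CH:3]OC(=O)OC` has C3 double-bonded to C8, a methylene end. C3 bears one hydrogen and the methoxycarbonyloxy group, joined through its oxygen.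

Which ends meet? The methylene end of the dipole meets the methylene end of the alkene at C1-C8. The acetyl-bearing nitrogen meets the oxygen-bearing carbon at N6-C3. C1-N4 drops to a single bond, and C8-C3 drops to a single bond.

What is new in `COC(=O)O[C@@H:3]1[CH2:8][CH2:1][N:4](C)[N:6]1C(C)=O`? A five-membered ring of three carbons and two nitrogens has closed. C3 now bears N6 beside its oxygen and hydrogen and is a stereocentre, and the formal charges on N4 and N6 are gone.

B3LYP-D3(BJ)/def2-SVP, gas phase, for energies, geometries and harmonic frequencies alike; in this class two molecules meet at the saddle point, and both barriers count from the separated molecules.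

To the electronic barrier is added the change in zero-point energy, the energy that a molecule's vibrations keep even at absolute zero.

This step's barrier: 3.8 kcal/mol in electronic energy, 5.4 kcal/mol with zero-point energy; the correction is +1.6 kcal/mol.

Four in five of 101 counted steps of the class show a correction from +1.2 kcal/mol to +1.7 kcal/mol, median +1.5 kcal/mol; this step's correction lies inside that range.

For a further step of the class: its electronic barrier plus 1.5 kcal/mol, margin 0.3 kcal/mol: enough in at least four of five counted steps.

Applied here the rule yields 5.3 kcal/mol, the calculation 5.4 kcal/mol; that leaves 0.1 kcal/mol, which is inside the margin.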